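`C[C:7](=O)[CH2:8][C:4](C)=[C:5]=O`

Four atoms carry the whole change: C4, C5, C7 and C8, and at the saddle point they stand as a ring of four reacting atoms. What has to be known about them can be read from the structures. The reactant is `C[C:7](=O)[CH2:8][C:4](C)=[C:5]=O`. In it the methylene carbon C8 links the acetyl carbon C7 to C4, and C4 holds a methyl group and a double bond to the ketene carbon C5. The product is `C[C:7](=O)[C:4]1(C)[C:5](=O)[CH2:8]1`. Now C7 is attached to C4, and C8 is attached to C5.

Which bonds does that demand? C8-C5 forms and C7-C4 forms, while C8-C7 breaks. C4-C5 drops to a single bond. The acetyl group thus changes its place from C8 to C4, and the methylene carbon closes a three-membered ring with C4 and the carbonyl carbon C5. The whole step reads `C[C:7](=O)[CH2:8][C:4](C)=[C:5]=O>>C[C:7](=O)[C:4]1(C)[C:5](=O)[CH2:8]1`.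

The saddle point and the minima on both sides of it were optimised at B3LYP-D3(BJ)/def2-SVP; every other level enters as a single point on those geometries. A sceptic then asks how high the barrier is, and at once a second thing: how does the number depend on the level that is named with it? Before any energy the convention must be fixed: unless something else is named, an energy here is an electronic energy at B3LYP-D3(BJ)/def2-SVP in the gas phase, and a barrier is counted from the minimum at the reactant end of the path.

What does the dispersion term contribute? Here, at B3LYP-D3(BJ)/def2-SVP, in electronic energy, the D3(BJ) dispersion term moves the barrier, counted from the minimum at the reactant end of the path, by 0.2 kcal/mol, which counts as about the same.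

What does the next level do to the barrier? According to the single points, in electronic energy in the gas phase, the change from B3LYP-D3(BJ)/def2-SVP to M06-2X/def2-TZVP//B3LYP-D3(BJ)/def2-SVP lowers the barrier, counted from the minimum at the reactant end of the path, by 1.7 kcal/mol.

And the remaining level? There, in electronic energy in the gas phase, the change from B3LYP-D3(BJ)/def2-SVP to ωB97M-V/def2-TZVP//B3LYP-D3(BJ)/def2-SVP moves the barrier, counted from the minimum at the reactant end of the path, by 0.4 kcal/mol, which counts as about the same.

With the shifts known, the barriers themselves can be set out in the same sequence of levels. What stands between the ketene and the cyclopropanone? In the calculation, on the geometries optimised at B3LYP-D3(BJ)/def2-SVP, the saddle point's and those of the minima on both sides, the barrier in electronic energy above the minimum at the reactant end of the path in the gas phase comes to 69.7 kcal/mol at B3LYP-D3(BJ)/def2-SVP, 69.9 kcal/mol at B3LYP/def2-SVP, 68.0 kcal/mol at M06-2X/def2-TZVP and 69.4 kcal/mol at ωB97M-V/def2-TZVP.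

One question is left: where does the product minimum lie against the reactant minimum? For the geometry's own level the answer is a reaction energy in electronic energy between the minima at the two ends of the path at B3LYP-D3(BJ)/def2-SVP in the gas phase that comes to 15.5 kcal/mol. Leaving out the dispersion term gives a reaction energy in electronic energy between the minima at the two ends of the path at B3LYP/def2-SVP//B3LYP-D3(BJ)/def2-SVP in the gas phase that comes to 15.8 kcal/mol. The third level yields a reaction energy in electronic energy between the minima at the two ends of the path at M06-2X/def2-TZVP//B3LYP-D3(BJ)/def2-SVP in the gas phase that comes to 15.0 kcal/mol. The fourth yields a reaction energy in electronic energy between the minima at the two ends of the path at ωB97M-V/def2-TZVP//B3LYP-D3(BJ)/def2-SVP in the gas phase that comes to 15.4 kcal/mol.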